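`C[C:1](=[O:6])[C:9](C(F)(F)F)=[C:2]=[O:3].FC(F)(F)[CH:4]=[O:10]>>C[C:1]1=[C:9](C(F)(F)F)[C:2](=[O:3])[O:10][C@@H:4](C(F)(F)F)[O:6]1`

`C[C:1](=[O:6])[C:9](CC#N)=[C:2]=[O:3].FC(F)(F)[CH:4]=[O:10]>>C[C:1]1=[C:9](CC#N)[C:2](=[O:3])[O:10][C@@H:4](C(F)(F)F)[O:6]1`

The two reactions shown share their class: either one, taken from left to right as drawn, is a [4+2] cycloaddition of an alpha-oxoketene with a carbonyl compound to a 1,3-dioxin-4-one.

The single change: the trifluoromethyl member has a trifluoromethyl group on C9 where the cyanomethyl member has a cyanomethyl group. Careful, the trifluoromethyl group on C4 is a different one: it belongs to the carbonyl partner and stands in both members. On the left-hand side of each member are two separate molecules. One is the alpha-oxoketene, where C9 is bonded to the acetyl carbon C1, which holds O6, and is double-bonded to the ketene carbon C2, which holds O3. The other is trifluoroacetaldehyde, with C4 double-bonded to O10. On the right-hand side is one molecule, a six-membered ring running O6, C1, C9, C2, O10, C4. The same changes apply to both members. Two bonds form, O6-C4 and C2-O10, and these close the ring. O6-C1 drops to a single bond, C9-C2 drops to a single bond, and C4-O10 drops to a single bond. C1-C9 rises to a double bond. The changed group stands on C9 on both sides, directly on an atom whose bonds change. That puts it next to C1 and next to C2, an end of a new bond. C4 and O6 lie further off.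

Lower means more negative or less positive, and a lower member is named only where the two differ by more than 1.0 kcal/mol; structures are not part of the comparison: reactants and products are those optimised at B3LYP-D3(BJ)/def2-SVP for both levels; the four reaction energies are electronic energies, computed for the gas phase; a reaction energy is, for both members, the difference between the separate, relaxed molecules of the two sides, left-hand side subtracted from right-hand side.

The reaction energies at M06-2X/def2-TZVP are -35.1 kcal/mol (the trifluoromethyl member) and -37.7 kcal/mol (the cyanomethyl member); the two differ by 2.6 kcal/mol, with the cyanomethyl member the lower.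

Taken at ωB97M-V/def2-TZVP, the reaction energy is -32.7 kcal/mol in the trifluoromethyl member's case and -35.6 kcal/mol in the cyanomethyl member's; the difference comes to 2.9 kcal/mol, and the lower value belongs to the cyanomethyl member.

Run the cyanomethyl member's reaction forwards and the trifluoromethyl member's backwards, on paper: the energy of that exchange is the cyanomethyl member's reaction energy less the trifluoromethyl member's.

As the level changes, the trifluoromethyl member's reaction energy shifts by +2.4 kcal/mol, the cyanomethyl member's by +2.1 kcal/mol: the difference goes from -2.6 kcal/mol to -2.9 kcal/mol, a change of 0.3 kcal/mol.

From 470 reactions of this class 828 pairs were formed and counted: signs aside, the median is 1.9 kcal/mol for a reaction energy's shift and 0.3 kcal/mol for a difference's change, and 0.5 kcal/mol bounds the change in eight pairs out of ten; for the 571 pairs that can be ranked at M06-2X/def2-TZVP, the ranking at ωB97M-V/def2-TZVP is the same in 531, reversed in none and too close to call in 40; the pairs counted for the class include this pair.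

Given a further pair from this class, carry the difference at M06-2X/def2-TZVP over unchanged; eight times out of ten the difference at ωB97M-V/def2-TZVP lies within 0.5 kcal/mol of that; of the 571 ranked pairs the ranking survives in 531; for a single reaction energy the median shift is 1.9 kcal/mol: at least twice a difference's 0.3 kcal/mol; whether either level is right in itself, these counts do not say.

This pair's own difference changes by 0.3 kcal/mol between the two settings, within the rule's 0.5 kcal/mol; the cyanomethyl member stays the lower member, at M06-2X/def2-TZVP and at ωB97M-V/def2-TZVP.

How often such an estimate holds was counted on some computed cases of the class; for further cases it may hold less often.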